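In `CC(=O)[N-:7][N+:2](C)=[CH2:1].c1cncc([C:9]#[CH:8])c1>>CC(=O)[N:7]1[N:2](C)[CH2:1][C:9](c2cccnc2)=[CH:8]1`, an acetyl group sits on N7, the atom with the formal negative charge. N2 has the formal positive charge, carries a methyl group and is double-bonded to the methylene end C1. The pyridine ring sits on C9 of the triple bond, and C8 is the terminal carbon with its hydrogen. As drawn, from left to right, this step is a 1,3-dipolar cycloaddition of an azomethine imine to an alkyne. C1-C9 and N7-C8 form, C1-N2 drops to a single bond, and C9-C8 is left as a double bond. The product holds a five-membered ring.

The forecaster reasoned that the acetyl group on N7 should spread the negative charge and stabilize the reactant. It concluded that this should raise the barrier. The forecaster reasoned that the open methylene end should keep the barrier in check. It expected the ring nitrogen of the pyridine to lower the empty orbital of the alkyne and so offset part of the acetyl effect. For the overall energy change, the forecaster argued that two strong sigma bonds should replace two weaker pi bonds. It also reasoned that the charge separation of the dipole should vanish in the closed ring. Lost conjugation between the acetyl group and N7 should give back some of that gain.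

Unless something else is named, an energy here is an electronic energy at ωB97M-V/def2-TZVP on geometries from B3LYP-D3(BJ)/def2-SVP in the gas phase and a barrier is counted from the separated molecules. The calculation gives a barrier that comes to 13.0 kcal/mol in electronic energy above the separated molecules at ωB97M-V/def2-TZVP//B3LYP-D3(BJ)/def2-SVP in the gas phase. The blind forecast of 16.0 kcal/mol for the barrier in electronic energy above the separated molecules at ωB97M-V/def2-TZVP//B3LYP-D3(BJ)/def2-SVP in the gas phase turned out 3.0 kcal/mol too high.

The kinds of energy can now be taken in turn. Adding zero-point energy leads to a barrier that comes to 13.8 kcal/mol in electronic energy with zero-point energy above the separated molecules at ωB97M-V/def2-TZVP//B3LYP-D3(BJ)/def2-SVP in the gas phase. Enthalpy yields a barrier that comes to 13.6 kcal/mol in enthalpy above the separated molecules at ωB97M-V/def2-TZVP//B3LYP-D3(BJ)/def2-SVP in the gas phase. The free energy of activation is the difference in Gibbs free energy between the transition state and the starting point of the count, at a given temperature and standard state. The harmonic treatment arrives at a barrier that comes to 26.1 kcal/mol in free energy (harmonic, 1 atm) above the separated molecules at ωB97M-V/def2-TZVP//B3LYP-D3(BJ)/def2-SVP in the gas phase. On the molar standard state, it arrives at a barrier that comes to 24.2 kcal/mol in free energy (harmonic, 1 M) above the separated molecules at ωB97M-V/def2-TZVP//B3LYP-D3(BJ)/def2-SVP in the gas phase. The Grimme treatment of low modes delivers a barrier that comes to 27.2 kcal/mol in free energy (low modes after Grimme, 1 atm) above the separated molecules at ωB97M-V/def2-TZVP//B3LYP-D3(BJ)/def2-SVP in the gas phase. Its molar counterpart is a barrier that comes to 25.3 kcal/mol in free energy (low modes after Grimme, 1 M) above the separated molecules at ωB97M-V/def2-TZVP//B3LYP-D3(BJ)/def2-SVP in the gas phase.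

The two partners also form a complex, and the count can start there. From that minimum, the calculation has a barrier that comes to 13.5 kcal/mol in electronic energy above the complex of the two partners at ωB97M-V/def2-TZVP//B3LYP-D3(BJ)/def2-SVP in the gas phase. The same zero carries a barrier that comes to 17.4 kcal/mol in free energy (harmonic, 1 atm) above the complex of the two partners at ωB97M-V/def2-TZVP//B3LYP-D3(BJ)/def2-SVP in the gas phase. With the Grimme treatment, it carries a barrier that comes to 15.5 kcal/mol in free energy (low modes after Grimme, 1 atm) above the complex of the two partners at ωB97M-V/def2-TZVP//B3LYP-D3(BJ)/def2-SVP in the gas phase. Counted from the complex of the two partners the barrier in electronic energy at B3LYP-D3(BJ)/def2-SVP in the gas phase is 1.9 kcal/mol higher than counted from the separated molecules. One caution: in a basis of this size each partner borrows the other's basis functions once the two are close, which lowers the complex and the transition state by a few kcal/mol against the separated molecules (basis-set superposition).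

The path ends with a -61.7 kcal/mol reaction energy in electronic energy between the minima at the two ends of the path at B3LYP-D3(BJ)/def2-SVP in the gas phase. The same path shows a -60.7 kcal/mol reaction energy in electronic energy between the minima at the two ends of the path at ωB97M-V/def2-TZVP//B3LYP-D3(BJ)/def2-SVP in the gas phase. The two sides show a -64.1 kcal/mol reaction energy in electronic energy between the separate, relaxed molecules of the two sides at ωB97M-V/def2-TZVP//B3LYP-D3(BJ)/def2-SVP in the gas phase. The blind forecast of -46.0 kcal/mol for the reaction energy in electronic energy between the separate, relaxed molecules of the two sides at ωB97M-V/def2-TZVP//B3LYP-D3(BJ)/def2-SVP in the gas phase turned out 18.1 kcal/mol too high.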